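A: The problem as it is set. Take the step `C[O:5][CH:9](O)[C-:2]=[NH2+:1]>>C[O:5]/[C:2](=[CH:9]\O)[NH2:1]`, in which the methoxy oxygen O5 changes its carbon. How high is the barrier, and how long are the breaking and the forming carbon-oxygen bonds at the transition state? The convention of the answer: barriers are counted from the reactant as the data set optimised it on its own; unless something else is named they are given in electronic energy, in the gas phase, at B3LYP-D3/TZVP. The energies are the RGD1 data set's own, at B3LYP-D3/TZVP; the set assigned the saddle point to this reaction with a trained classifier and reports no path followed from it at a DFT level; bond orders and charges are ours, at B3LYP-D3(BJ)/def2-SVP on the data set's geometries. The data set lists this step in the opposite direction: the side told here as the reactant is the one that it lists as the product, and the barrier told here is counted from the data set's own energies of the saddle point and of that side.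

B: Begin with the drawing. What is bonded to what in the reactant?

A: C9 bears a hydrogen, a hydroxyl group and the methoxy oxygen O5, and it is bonded to C2. C2 is drawn with a negative formal charge and a double bond to N1, which is drawn with a positive formal charge and two hydrogens. In the product O5 sits on C2, N1 is a neutral amino group, and C2 and C9 are drawn with a double bond between them.

B: So which bonds change?

A: C9-O5 breaks. C2-O5 forms. C2-C9 rises to a double bond. C2-N1 drops to a single bond. O5, C2 and C9 are the reacting atoms, so the transition state is a ring of three atoms.

B: What would one say about the barrier from the structures alone?

A: The forecaster reasoned that the charge-separated reactant should lie high and the neutral product low. It reasoned that the carbon bearing the negative charge should be a good nucleophile toward O5. The hydroxyl group on C9 was expected to support the positive charge that departure of O5 should leave there. The forecaster thought that the small ring would add some cost, so it expected a barrier neither tiny nor large.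

B: And the calculation?

A: For the climb the calculation gives a barrier in electronic energy at B3LYP-D3/TZVP in the gas phase (above the reactant as the data set optimised it on its own) that comes to 43.0 kcal/mol. On that height: the blind forecast of 23.0 kcal/mol for the barrier in electronic energy at B3LYP-D3/TZVP in the gas phase (above the reactant as the data set optimised it on its own) came out 20.0 kcal/mol too low.

B: What of the two sides against each other?

A: The calculation gives a reaction energy of -27.6 kcal/mol in electronic energy at B3LYP-D3/TZVP in the gas phase (between the molecules of the two sides, each as the data set optimised it on its own). For the way back it gives a reverse barrier in electronic energy at B3LYP-D3/TZVP in the gas phase (above the product as the data set optimised it on its own) that comes to 70.6 kcal/mol.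

B: Now the geometry. Where did the forecaster put O5?

A: The forecaster pictured O5 bridging the two carbons, partly bonded to both. It expected the new bond to be long and the old one only stretched, since it thought that a step releasing energy should have an early migration.

B: And the saddle point itself?

A: On the two distances the calculation finds that C9-O5 at the transition state, 2.04 Å, is longer than C2-O5, 1.89 Å. On the breaking bond: the blind forecast of 1.86 Å for C9-O5 at the transition state came out 0.18 Å too short. On the forming bond: the forecast of 1.98 Å for C2-O5 came out 0.09 Å too long, which counts as a hit.

B: Lengths of unlike bonds are awkward to weigh. How far has each bond changed?

A: A word on the measure: the charges are IAO charges and the bond orders are of Wiberg's kind, in the IAO basis, at B3LYP-D3(BJ)/def2-SVP on the data set's geometries. The calculation gives a C9-O5 bond order of 0.31 at the transition state and a C2-O5 bond order of 0.47. As shares of the change: C9-O5 has made 71% of its change in bond order, and C2-O5 has made 44% of its change in bond order.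

B: What of the position of the saddle point as a whole?

A: By these shares on average the two forming and breaking bonds stand at 58% of their change in bond order, and the transition state is central. That is later than the early migration that the forecaster expected.

B: And the two bonds that only change their order?

A: There the calculation gives a C2-N1 bond order of 1.36 at the transition state and a C2-C9 bond order of 1.30.

B: Where does the charge sit in the three-atom ring?

A: The calculation gives a charge of -0.13 e on C2, a charge of -0.46 e on O5 and a charge of 0.25 e on C9.

B: Then close it.

A: In short: a barrier of 43.0 kcal/mol in electronic energy at B3LYP-D3/TZVP in the gas phase (above the reactant as the data set optimised it on its own); C9-O5 at 2.04 Å and C2-O5 at 1.89 Å at the transition state.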